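`[BH3-:4][NH3+:3].c1ccc(/[CH:7]=[N:5]/c2ccco2)cc1`

The bonds H3-N5 and H4-C7 have to form and the bonds H3-N3 and B4-H4 have to break in `[BH3-:4][NH3+:3].c1ccc(/[CH:7]=[N:5]/c2ccco2)cc1>>[BH2:4][NH2:3].c1ccc([CH2:7][NH:5]c2ccco2)cc1`. The step drawn here, read from left to right, is a transfer of two hydrogens from an amine borane to an imine. The amine borane `[BH3-:4][NH3+:3]` is a chain of just two heavy atoms, boron B4 and nitrogen N3. Each of these atoms carries three hydrogens, and the structure is drawn with a formal negative charge on B4 and a formal positive charge on N3. Of the three hydrogens on B4, H4 is the one that moves; of the three on N3, H3 is the one that moves. The imine `[CH:7](=[N:5]\c1ccco1)/c1ccccc1` holds its double bond between C7 and N5. C7 carries one hydrogen and a phenyl ring, a six-membered ring of carbons. N5 carries no hydrogen; its substituent is a furan ring, a five-membered ring of four carbons and one oxygen, bound through the ring carbon next to that oxygen. The reacting atoms of the imine therefore stand directly on two different rings.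

H4 goes from B4 to C7, and H3 goes from N3 to N5, so each end of the double bond receives one hydrogen: the carbon end takes the hydrogen from boron, and the nitrogen end takes the hydrogen from nitrogen. C7-N5 drops to a single bond. The imine thereby becomes the secondary amine `c1ccc([CH2:7][NH:5]c2ccco2)cc1`. In this product C7 is a methylene carbon that bears the phenyl ring, its original hydrogen and the former H4, while N5 bears the former H3, C7 and the furan ring. The amine borane becomes `[BH2:4][NH2:3]`, in which B4 and N3 remain joined, each with two hydrogens, and which is drawn without formal charges. The hydrogen count at the four reacting atoms can be read off directly: B4 goes from three to two, N3 from three to two, C7 from one to two and N5 from none to one. Only the two hydrogens pass between the molecules, so the products are two separate molecules, and neither ring has a bond that changes.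

Energies are electronic, at B3LYP-D3(BJ)/def2-SVP in the gas phase, counted from the complex of the two partners; how far a bond has come means the share made of its change in Wiberg bond order between the path's two ends. 18.2 kcal/mol is the barrier, -16.0 kcal/mol the reaction energy. The saddle point has H3-N5 at 1.40 Å (bond order 0.34), H4-C7 at 1.38 Å (bond order 0.44), H3-N3 at 1.20 Å (bond order 0.55) and B4-H4 at 1.40 Å (bond order 0.48). On the mean the four forming and breaking bonds have come 42% of their way at the saddle point; the 36 steps of its class computed alike show a median of 38%, eight of ten between 36% and 41%: this step lies at the upper edge of that span. Halved at the median of their reaction energies, -19.1 kcal/mol, these steps show a median of 38% at the saddle points of the more downhill half and of 38% in the other half: in this class the two halves do not part clearly; this step is of the less downhill half. Three classes, computed alike and ordered by their median reaction energies, each with that median and, behind it, the median of how far the bonds have come at its saddle points: a 1,3-dipolar cycloaddition of a sulfine (a thiocarbonyl oxide) to an alkyne, 405 steps: -57.5 kcal/mol, 30%; this step's class, 36 steps: -19.1 kcal/mol, 38%; a loss of dinitrogen from a 2,5-disubstituted tetrazole to a nitrile imine, 74 steps: +20.4 kcal/mol, 68%. At the more reliable ωB97M-V/def2-TZVP the median reaction energy for the 1,3-dipolar cycloaddition of a sulfine to an alkyne would be about -50 kcal/mol in place of -57.5 kcal/mol.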